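What has to be known at the start is simply what sits where. The step as drawn is `CC[CH:3]=[N+:9]=[N-:6].CCOC(=O)[C:5]#[CH:4]>>CCOC(=O)[C:5]1=[CH:4][C@@H:3](CC)[N:9]=[N:6]1`. C3 carries an ethyl group and one hydrogen, N9 stands next to it, and N6 is the terminal nitrogen. On the alkyne, C4 carries one hydrogen and C5 carries the ester group. C3-C4 and N6-C5 must form, and the ring of the product has five atoms. As drawn, from left to right, this step is a 1,3-dipolar cycloaddition of a diazo compound to an alkyne.

What could the structures alone say about the height of the climb? The forecaster reasoned that the ethyl group should raise the filled orbital of the dipole. It reasoned that the ester group should lower the empty orbital of the alkyne. The forecaster concluded that the frontier gap would be narrow. It also expected the bending of the triple bond to cost energy.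

And what of the energy released? The forecaster reasoned that two new bonds would replace one alkyne bond and the delocalized bonding of the dipole. It expected conjugation with the ester to add to this. The forecaster thought the ring would miss part of the extra stabilisation. It still expected the product to lie below the reactants.

A sceptic asks next what "barrier" is to mean. One convention has to be fixed: unless something else is named, an energy here is an electronic energy at ωB97M-V/def2-TZVP on geometries from B3LYP-D3(BJ)/def2-SVP in the gas phase and a barrier is counted from the separated molecules. Counted in that way, the calculation finds a barrier of 7.6 kcal/mol at ωB97M-V/def2-TZVP//B3LYP-D3(BJ)/def2-SVP in the gas phase, in electronic energy, above the separated molecules. The blind forecast of 12.5 kcal/mol for the barrier in electronic energy above the separated molecules at ωB97M-V/def2-TZVP//B3LYP-D3(BJ)/def2-SVP in the gas phase was 4.9 kcal/mol too high.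

Is the separated pair the right zero? The two partners also form a complex, and from that minimum the saddle point stands at a barrier of 12.1 kcal/mol at ωB97M-V/def2-TZVP//B3LYP-D3(BJ)/def2-SVP in the gas phase, in electronic energy, above the complex of the two partners. How far apart do the two zeros lie? Counted from the complex of the two partners the barrier in electronic energy at B3LYP-D3(BJ)/def2-SVP in the gas phase is 6.8 kcal/mol higher than counted from the separated molecules. One caution: in a basis of this size each partner borrows the other's basis functions once the two are close, which lowers the complex and the transition state by a few kcal/mol against the separated molecules (basis-set superposition).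

Does the count depend on the method, with the structures left alone? That question needs several methods on one geometry. Here, one set of structures, the saddle point and the minima on both sides as optimised at B3LYP-D3(BJ)/def2-SVP, gives a barrier in electronic energy above the separated molecules in the gas phase of 3.9 kcal/mol at B3LYP-D3(BJ)/def2-SVP, 6.1 kcal/mol at B3LYP-D3(BJ)/def2-TZVP, 8.3 kcal/mol at M06-2X/def2-TZVP and 7.6 kcal/mol at ωB97M-V/def2-TZVP. How large is each shift from the reference? With B3LYP-D3(BJ)/def2-SVP as the reference, B3LYP-D3(BJ)/def2-TZVP//B3LYP-D3(BJ)/def2-SVP gives a barrier, counted from the separated molecules, that is 2.2 kcal/mol higher, in electronic energy in the gas phase. With B3LYP-D3(BJ)/def2-SVP as the reference, M06-2X/def2-TZVP//B3LYP-D3(BJ)/def2-SVP gives a barrier, counted from the separated molecules, that is 4.4 kcal/mol higher, in electronic energy in the gas phase.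

Where does the step lead? The two sides differ by a reaction energy of -62.9 kcal/mol at ωB97M-V/def2-TZVP//B3LYP-D3(BJ)/def2-SVP in the gas phase, in electronic energy, between the separate, relaxed molecules of the two sides. The blind forecast of -50.0 kcal/mol for the reaction energy in electronic energy between the separate, relaxed molecules of the two sides at ωB97M-V/def2-TZVP//B3LYP-D3(BJ)/def2-SVP in the gas phase was 12.9 kcal/mol too high. The path itself spans a reaction energy of -58.4 kcal/mol at ωB97M-V/def2-TZVP//B3LYP-D3(BJ)/def2-SVP in the gas phase, in electronic energy, between the minima at the two ends of the path. The geometry's own method yields a reaction energy of -53.2 kcal/mol at B3LYP-D3(BJ)/def2-SVP in the gas phase, in electronic energy, between the minima at the two ends of the path.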